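`CO[C:5](=[CH2:1])[O:3][CH2:6][C:9](c1ccc(F)cc1)=[CH2:8]`

C1-C8 has to form and O3-C6 has to break in `CO[C:5](=[CH2:1])[O:3][CH2:6][C:9](c1ccc(F)cc1)=[CH2:8]>>CO[C:5]([CH2:1][CH2:8][C:9](c1ccc(F)cc1)=[CH2:6])=[O:3]`. Let us walk along the reactant, `[CH2:1]=[C:5](OC)[O:3][CH2:6][C:9](=[CH2:8])c1ccc(F)cc1`, atom by atom. C1 is a methylene end, doubly bonded to C5. C5 also carries a methoxy group and O3. O3 is joined to C6, C6 to C9, and C9 carries the fluorophenyl ring and the second methylene end, C8. We count the chain from C1 to C8: C1, C5, O3, C6, C9, C8, six atoms, with a double bond at each end and the bond to be broken in the middle.

Now the bonds around those two. C5-O3 rises to a double bond and C1-C5 drops to a single bond, and that gives the ester group of the product. On the other side, C6-C9 rises to a double bond and C9-C8 drops to a single bond, and C6 becomes the new methylene end. We write the product on the board as `C=C(CCC(=O)OC)c1ccc(F)cc1`, and both paths we compare arrive at this structure.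

Where, then, is the fork? The same bonds form and break on both paths, and the reacting atoms form a ring of six atoms at the transition state. On the chair path those six atoms lie roughly as in the chair form of cyclohexane, on the boat path roughly as in its boat form. That leaves us three questions for the calculation. Where does each saddle point stand between reactant and product? How high does each one stand? And how do the bonds move within each saddle point?

We need a yardstick for the bonds, and here it is: by bond order is meant the Wiberg bond order in the IAO basis, at B3LYP-D3(BJ)/def2-SVP. Taking the position of the saddle points, the transition state is early in both paths. And for the progress of the bonds on each path, the two paths are about the same in the mean share of their change in bond order that the two forming and breaking bonds have made, the share of its change in bond order that C1-C8 has made and the share of its change in bond order that O3-C6 has made, all at the transition state.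

Now we turn to the energies. Energies are given in electronic energy at ωB97M-V/def2-TZVP//B3LYP-D3(BJ)/def2-SVP in the gas phase and a barrier is counted from the reactant at its lowest located minimum, unless something else is named. We put the two saddle points side by side on the board: from the boat path to the chair path the barrier in electronic energy above the reactant at its lowest located minimum at ωB97M-V/def2-TZVP//B3LYP-D3(BJ)/def2-SVP in the gas phase goes down by 1.8 kcal/mol, from 26.6 kcal/mol to 24.8 kcal/mol. That gives us the calculation's verdict: the chair path is favoured over the boat path, of the paths computed. At the other end of the profile, where both paths arrive at the product, the reaction energy in electronic energy between the reactant and the product, each at its lowest located minimum at ωB97M-V/def2-TZVP//B3LYP-D3(BJ)/def2-SVP in the gas phase on the boat path, -36.6 kcal/mol, and that on the chair path, -36.5 kcal/mol, are about the same.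

We come to our third question, how evenly the forming and the breaking bond move within each saddle point. Comparing the two, the synchronicity at the boat transition state, 0.71, is smaller than that at the chair transition state, 0.81. Which of the two bonds has moved further on the boat path? There, O3-C6 is further along than C1-C8 at the boat transition state. One last comparison stays for the board: the barrier in electronic energy above the reactant at its lowest located minimum at B3LYP-D3(BJ)/def2-SVP in the gas phase on the boat path, 21.8 kcal/mol, and that on the chair path, 21.2 kcal/mol, are about the same.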